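Which bonds change in the step `N#Cc1cccc([C:6]#[CH:3])c1.C[S:7][OH:8]>>C[S@:7]([C:6](c1cccc(C#N)c1)=[CH2:3])=[O:8]`, and how does this step stand among the others of its class? C3-H8 and C6-S7 have to be made, and O8-H8 has to be broken. As drawn, from left to right, this step is a syn addition of a sulfenic acid to an alkyne over five centres, giving the vinyl sulfoxide. The alkyne on the left is a benzene ring with two substituents in a meta relation, a cyano group and an ethynyl group. In the ethynyl group, C6 is the inner carbon, bonded to the ring, and C3 is the terminal carbon, which carries one hydrogen. In the sulfenic acid, S7 bears a methyl group and O8, and O8 bears H8. On the right stands one molecule, the vinyl sulfoxide. H8 passes from O8 to C3, which carries two hydrogens in the product and forms a methylene end. C6 carries the aryl ring and S7, and C3-C6, drawn triple in the alkyne, is drawn double here. S7 carries three groups: the methyl group, C6 and O8. The sulfur-oxygen bond, drawn single in the acid, is drawn double in the sulfoxide. The product drawing gives S7 a defined configuration, a stereocentre that the acid lacks. The energies are electronic, in the gas phase; by reaction energy is meant the difference between the separate, relaxed molecules of the two sides; the geometries come from B3LYP-D3(BJ)/def2-SVP and stay the same at both levels. This step's reaction energy is -26.7 kcal/mol at B3LYP-D3(BJ)/def2-SVP and -32.7 kcal/mol at B3LYP-D3(BJ)/def2-TZVP; that is a shift of -6.0 kcal/mol. In this class, with 289 steps counted, shifts run from -6.6 kcal/mol to -4.5 kcal/mol in eight cases of ten, with a median of -5.9 kcal/mol; among those counted, this step lies inside that span. Given a further step of the class, take 5.9 kcal/mol off its reaction energy at B3LYP-D3(BJ)/def2-SVP to estimate the one at B3LYP-D3(BJ)/def2-TZVP, with a margin of 1.4 kcal/mol (how far the span above reaches from its median); the margin is on the shift between the two levels alone, not on how accurate either level is. Applied to this step, the rule turns -26.7 kcal/mol into -32.6 kcal/mol (less 5.9 kcal/mol), where B3LYP-D3(BJ)/def2-TZVP gives -32.7 kcal/mol; the difference, 0.1 kcal/mol, is inside the margin.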